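Which groups sit on the reacting atoms? The reaction as drawn is `CC[CH:9]=[C:5]=O.CC(C)[CH:3]=[C:1]=O>>CC[C@H:9]1[C:5](=O)[C@H:3](C(C)C)[C:1]1=O`.

As drawn, from left to right, this step is a [2+2] cycloaddition of two ketenes to a cyclobutane-1,3-dione.

What does the first molecule bring? In `CC[CH:9]=[C:5]=O`, C9 bears an ethyl group and one hydrogen, and it is doubly bonded to C5. C5 bears no hydrogen and carries a doubly bonded oxygen. The ethyl group joins C9 through its methylene end.

What does the second molecule bring? In `CC(C)[CH:3]=[C:1]=O`, C3 bears an isopropyl group and one hydrogen, and it is doubly bonded to C1. The branching carbon of the isopropyl group is the atom attached to C3. C1 bears no hydrogen and carries a doubly bonded oxygen.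

Which atoms join across the two molecules? C9-C1 forms as a new bond. C5-C3 forms as a new bond. Each carbon with an alkyl group is thus joined to the oxygen-bearing carbon of the other molecule.

What becomes of the two carbon-carbon double bonds of the ketenes? C9-C5 drops to a single bond. C3-C1 drops to a single bond. Every atom drawn on the left stands in the product, and the two carbon-oxygen double bonds are drawn on both sides.

What is new in the product? `CC[C@H:9]1[C:5](=O)[C@H:3](C(C)C)[C:1]1=O` holds a four-membered ring of C9, C5, C3 and C1. C5 and C1 stand opposite each other as ring ketone carbons. C9 and C3 stand opposite each other, each with its alkyl group, one hydrogen and a drawn configuration.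

Counted from the separated molecules; in this class two molecules meet at the saddle point; all at B3LYP-D3(BJ)/def2-SVP in the gas phase, the geometries and harmonic frequencies too.

Vibrations keep half a quantum each even at absolute zero: the zero-point energy; its change on the way to the saddle point goes into the barrier.

In electronic energy 14.0 kcal/mol, with zero-point energy 15.3 kcal/mol: this reaction's correction comes to +1.3 kcal/mol.

Over 99 counted reactions of the class: a median of +1.2 kcal/mol, +0.7 kcal/mol to +1.7 kcal/mol for four in five.

Adding 1.2 kcal/mol to the electronic barrier of each of these reactions gave the one with zero-point energy to within 0.5 kcal/mol in at least four cases in five: the margin to keep.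

14.0 kcal/mol plus 1.2 kcal/mol makes 15.2 kcal/mol; computed: 15.3 kcal/mol; the gap, 0.1 kcal/mol, lies inside the margin.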